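Which bonds have to be made and broken in `Cl[C:7]#[N+:5][N-:8]c1ccccc1.N#CC[N:9]=[CH2:3]>>N#CC[N:9]1[C:7](Cl)=[N:5][N:8](c2ccccc2)[CH2:3]1`, and what is its reaction energy?

The step drawn here, read from left to right, is a 1,3-dipolar cycloaddition of a nitrile imine to an imine.

Two bonds have to be made: C7-N9 forms and N8-C3 forms. No bond breaks outright in the drawing; the changes beyond the two new bonds are changes of bond order. N9-C3, the double bond of the imine, drops to a single bond. C7-N5 is drawn as a triple bond among the reactants and as a double bond in the product.

Now let us look at what each molecule brings. The reactant with the chlorine is an open chain of three reacting atoms, C7, N5 and N8, with a formal plus charge on N5 and a formal minus charge on N8. The new bonds sit at the two ends of that chain, at C7 and N8, and N5 in the middle takes up none. C7 bears the chlorine, and N8 bears the phenyl group. The second reactant is the imine, in which N9 bears a cyanomethyl group and C3 is a methylene end with two hydrogens. The drawing pairs the ends in one way: the chlorine-bearing carbon goes to the imine nitrogen, and the phenyl-bearing nitrogen goes to the methylene carbon. On the product side stands one molecule, with a ring of five atoms: N9, C7, N5, N8 and C3. It is drawn with no formal charge on any atom.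

The class is one in which two molecules become one; for both reaction energies the reactant side's energy is taken off the product side's: a difference between the separate, relaxed molecules of the two sides; geometries, harmonic frequencies and energies are all computed at B3LYP-D3(BJ)/def2-SVP in the gas phase. For this step the calculation gives a reaction energy of -65.4 kcal/mol in electronic energy and of -60.8 kcal/mol with zero-point energy: its correction is +4.6 kcal/mol. Every vibration keeps some energy even at absolute zero, its zero-point energy; one molecule made from two has more vibrations than the two had together. Across all classes, over 22,029 computed steps in which two molecules become one (none larger than 28 non-hydrogen atoms), the correction has a median of +4.5 kcal/mol, and four in five lie between +3.4 kcal/mol and +5.6 kcal/mol; so a step of no known class is estimated by its electronic reaction energy plus 4.5 kcal/mol, with 1.1 kcal/mol as the margin. That count is mostly of cycloadditions, though, and a whole class of any kind can lie outside its margin. In this class by itself 49 steps are counted: a median correction of +5.3 kcal/mol, with four in five from +4.6 kcal/mol to +6.3 kcal/mol; the step told here stands at the lower end of that range. To estimate the reaction energy with zero-point energy of a further step of this class, add 5.3 kcal/mol to its electronic reaction energy and allow 1.0 kcal/mol, that range's farthest reach from its median; the two margins come from how far the corrections scatter; the error of the level itself is in neither. For this step the coarser estimate is -60.9 kcal/mol, the computed value -60.8 kcal/mol: 0.1 kcal/mol away, inside the coarser rule's margin of 1.1 kcal/mol. The class's rule on this step: -65.4 kcal/mol plus 5.3 kcal/mol gives -60.1 kcal/mol, 0.7 kcal/mol from the computed -60.8 kcal/mol, inside the class's margin of 1.0 kcal/mol; of the two the rule by the count of molecules lands nearer.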